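How far does the barrier of this step differ from one level of theory to the next?

Let us take it slowly and begin with the drawing, where each reacting atom can be read off: `Br[C:7]([CH:3]=[CH2:4])=[CH2:2].C/[N:6]=[CH:8]/C1CC1>>C[N:6]1[CH2:2][C:7](Br)=[CH:3][CH2:4][C@H:8]1C1CC1`. In the four-carbon chain, a bromine atom sits on C7, which is joined to C3 and to the methylene end C2. C4, the other methylene end, is joined to C3. In the partner, N6 carries a methyl group, C8 carries a cyclopropyl group and one hydrogen, and these two atoms are joined by a double bond.

As drawn, from left to right, this step is a hetero-Diels-Alder reaction of a diene with a heterodienophile.

Two bonds form: C4-C8 and C2-N6. C8-N6, C7-C2 and C4-C3 each drop to a single bond, and C3-C7 rises to a double bond. The bromine atom stays on C7, the methyl group on N6 and the cyclopropyl group on C8, and the product holds a ring of six atoms.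

At the saddle point the reacting atoms form a ring of six atoms, and the transition state is exo, with the cyclopropyl group as the reference group. That saddle point and the minima on both sides were optimised at B3LYP-D3(BJ)/def2-SVP in gas phase. Every other level here is a single point on those geometries. Three questions are now open. How high is the barrier at the level of the optimisation? What does each of the two other levels give for it? And how far does each of them stand from the level of the optimisation?

What follows is electronic energy at B3LYP-D3(BJ)/def2-SVP in the gas phase, with each barrier counted from the separated molecules, wherever nothing else is named. At the level of the optimisation, the step has a barrier that comes to 17.0 kcal/mol above the separated molecules, in electronic energy at B3LYP-D3(BJ)/def2-SVP in the gas phase. The first of the single-point levels yields a barrier that comes to 26.9 kcal/mol above the separated molecules, in electronic energy at B3LYP/def2-SVP//B3LYP-D3(BJ)/def2-SVP in the gas phase. For the second, the calculation arrives at a barrier that comes to 17.7 kcal/mol above the separated molecules, in electronic energy at B3LYP-D3(BJ)/6-31G(d)//B3LYP-D3(BJ)/def2-SVP in the gas phase.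

Now the reaction energies, taken level by level in the same order. The level of the optimisation has a -33.4 kcal/mol reaction energy between the separate, relaxed molecules of the two sides, in electronic energy at B3LYP-D3(BJ)/def2-SVP in the gas phase. The first single-point level yields a -24.6 kcal/mol reaction energy between the separate, relaxed molecules of the two sides, in electronic energy at B3LYP/def2-SVP//B3LYP-D3(BJ)/def2-SVP in the gas phase. The second comes out with a -32.3 kcal/mol reaction energy between the separate, relaxed molecules of the two sides, in electronic energy at B3LYP-D3(BJ)/6-31G(d)//B3LYP-D3(BJ)/def2-SVP in the gas phase.

That leaves the third question, and we can answer it for the barrier, again in the same order of levels. At B3LYP-D3(BJ)/def2-SVP, in electronic energy, the D3(BJ) dispersion term lowers the barrier, counted from the separated molecules, by 9.9 kcal/mol. And for the remaining level, set against B3LYP-D3(BJ)/def2-SVP, B3LYP-D3(BJ)/6-31G(d)//B3LYP-D3(BJ)/def2-SVP moves the barrier, counted from the separated molecules, by 0.7 kcal/mol: the two values count as about the same; both barriers are in electronic energy in the gas phase.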